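`CC(C)Cc1ccc([C@@H](C)[C:5]([NH:1][c:3]2nccc[cH:6]2)=[O:4])cc1`

Beside the carbonyl carbon C5 sits a methine carbon that carries a methyl group and a phenyl ring with an isobutyl group at its para position, and beside N1 sit H1 and C3, a carbon of a pyridine ring: `CC(C)Cc1ccc([C@@H](C)[C:5]([NH:1][c:3]2nccc[cH:6]2)=[O:4])cc1`. What happens here is a rotation around the carbon-nitrogen bond in an N-aryl amide. At one end of this bond, C5 holds O4 and the methine carbon; at the other, N1 holds H1 and C3, and C3 has the ring nitrogen on one flank and C6 on the other. Both energies and geometries rest on OrbMol v2, a neural network potential. The drawing leaves several matters open. Which neighbour of N1 lies on the side of O4 before and after the turn? How far does C5-N1 stretch on the way over, and does C5-O4 respond? Does N1 keep its three bonds in one plane? Does the pyridine ring stay put, or does it turn as well? What does the passage cost in energy?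

The torsions come first. The side of O4 is held by C3 at the start and by H1 at the end. The torsion O4-C5-N1-H1 is about 175° at the start, 69° at the saddle point and about 20° at the end. The torsion O4-C5-N1-C3 goes from about 0° at the start to -67° in the transition structure and to about 170° at the end. At the transition state C3 and H1 straddle the carbonyl plane and lean toward O4. The bond itself and the carbonyl beside it come next. At the transition state C5-N1 is 1.44 Å; it is 1.37 Å at the start and 1.38 Å at the end. At the start C5-O4 is 1.21 Å, at the saddle point 1.20 Å, at the end 1.21 Å. Attention then moves to the atom N1. The sum of the three bond angles at N1 goes from 360° at the start to about 345° in the transition structure and to 355° at the end. The pyridine ring remains to be read. A turn about N1-C3 comes with the motion. The tilt about N1-C3, counted from flat, moves from about 5° through about 25° at the saddle point to about 65°. The potential was built to copy ωB97M-V with def2-TZVPD. The energies all stand on a single scale. Energies are gas-phase electronic energy, measured from the first minimum. The turn demands a climb of 16.6 kcal/mol to the saddle point. The path began from one initial conformer. The profile continues with 12.1 kcal/mol for the reverse step. The end lies 4.5 kcal/mol above the start. Just one of the two ways over the top was computed.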